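`C=CC[N+:6](=[CH2:3])[O-:9].CNC(=O)[CH:2]=[CH2:8]`

Groups at the reacting atoms, straight from the drawing: an allyl group on N6, two hydrogens on C3, a methylamide carbonyl on C2, and two hydrogens on C8. The step as drawn: `C=CC[N+:6](=[CH2:3])[O-:9].CNC(=O)[CH:2]=[CH2:8]>>C=CC[N:6]1[CH2:3][CH2:8][C@H:2](C(=O)NC)[O:9]1`. The step drawn here, read from left to right, is a 1,3-dipolar cycloaddition of a nitrone to an alkene.

Left-hand molecule first, `C=CC[N+:6](=[CH2:3])[O-:9]`. N6 carries the formal plus charge and has three neighbours: the allyl group through its methylene carbon, C3 through a double bond, and O9 through a single bond. O9 carries the formal minus charge and has no other neighbour. C3 is a methylene end. The double bond inside the allyl group is drawn the same on both sides of the arrow, so it stays out of the bond changes.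

The partner is `[CH2:8]=[CH:2]C(=O)NC`, a secondary amide with a methyl group on its nitrogen and C2 on its carbonyl carbon. C2 bears one hydrogen and is double-bonded to C8, a methylene end. The alkene therefore has a single substituent, the amide group, and it stands on C2.

Two bonds form: C3-C8 joins the two methylene ends, and O9-C2 joins the nitrone oxygen to the carbon that bears the amide group. In the same step, C3-N6 drops to a single bond and C8-C2 drops to a single bond. At the saddle point, the reacting atoms form a ring of five atoms, with the shape endo and the amide carbonyl group s-cis to the reacting C8-C2 double bond.

The product, `C=CC[N:6]1[CH2:3][CH2:8][C@H:2](C(=O)NC)[O:9]1`, has a new five-membered ring containing N6, C3, C8, C2 and O9. Both formal charges are gone, the allyl group remains on N6, and C2 is now a stereocentre bearing the amide group.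

Electronic energies in the gas phase, barriers from the complex of the two partners; both levels on geometries from B3LYP-D3(BJ)/def2-SVP. A complex of the two molecules lies 11.8 kcal/mol below them at B3LYP-D3(BJ)/def2-SVP, and the saddle point 0.6 kcal/mol below them: counted from the separated molecules the barrier would be negative, so the barriers here count from the complex. The depth of the complex is no sharp number here: in a double-zeta basis close partners borrow each other's basis functions, and that lowers both the complex and the transition state by a few kcal/mol against the separated molecules. The barrier of this step: 11.2 kcal/mol at B3LYP-D3(BJ)/def2-SVP; 13.6 kcal/mol at B3LYP-D3(BJ)/def2-TZVP; the move, +2.4 kcal/mol. The class's own record, 386 steps computed alike: a median move of +2.5 kcal/mol, eight of ten from +1.7 kcal/mol to +3.1 kcal/mol: this step lies inside that span. The barrier at B3LYP-D3(BJ)/def2-SVP with the class's median added came within 0.8 kcal/mol of the barrier at B3LYP-D3(BJ)/def2-TZVP in eight of ten or more of these steps: allow for as much on a next step of the class. For this step the sum is 13.7 kcal/mol and the barrier at B3LYP-D3(BJ)/def2-TZVP 13.6 kcal/mol: 0.1 kcal/mol apart, within the allowance; with nothing added the two barriers lie 2.4 kcal/mol apart; this step is one of the 386 steps counted.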